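Bonds to make and break in `c1(Cl)c(CN(CCN2CCCCC2)CC2(c3ccccc3F)CCCC2)cc[c:2]c1OC[CH:6]=[CH2:5]>>c1c(C2(CN(Cc3c(c4OC[CH:6][CH2:5][c:2]4cc3)Cl)CCN3CCCCC3)CCCC2)c(F)ccc1`: C5-C2 forms, and no bond breaks outright. C5-C6 becomes a single bond. In kind, the step is an attack of an aryl radical on an allyl group that closes a six-membered ring.

Now the neighbours, read off the drawing. C2 is the bare ring carbon that carries the radical. The ring carbon next to it bears the oxygen of the allyl ether, and the next one along bears the chlorine. The carbon across the ring from C2 carries the long amine side chain. On the allyl group, C5 is the terminal methylene and C6 is the inner CH, which is joined to the methylene on oxygen. In the product, the radical is drawn on C6.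

Open questions for later me: how long is the forming bond at the saddle point, and what does C5-C6 look like there? Start with the reactant, whose double bond has C5-C6 of length 1.32 Å at the reactant end. The saddle point shows C5-C2 at 2.33 Å at the saddle point and C5-C6 at 1.34 Å in the transition structure.

Next, how high does the barrier lie, and where does the step finish? Energy convention: values are gas-phase electronic energy, counted from the path's first minimum. The neural network potential OrbMol v2 supplied both geometries and energies. The step has a 4.6 kcal/mol barrier. The optimised product has a C5-C2 length of 1.51 Å at the product end of the path and C5-C6 at 1.49 Å at the product end of the path. For the step as drawn, the computation finds a reaction energy of -40.8 kcal/mol, between the two end minima. The path was traced from a single starting conformer. The potential was fitted to ωB97M-V/def2-TZVPD.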